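`O=CC[C@:4]1([Cl:2])[N:8]=[N:3]1`

What exactly changes in this step, and what should I carry over to a further step of its kind?

Start with what is attached to the reacting carbon, C4, in the drawing: `O=CC[C@:4]1([Cl:2])[N:8]=[N:3]1>>O=CC[C:4][Cl:2].[N:8]#[N:3]`. The step drawn here, read from left to right, is a loss of dinitrogen from a diazirine to a carbene. The reactant is a three-membered ring of C4, N8 and N3, with a double bond between the two nitrogens. Outside the ring, C4 carries the chlorine Cl2 and a methylene group, and that methylene group bears an aldehyde group. C4 has no hydrogen. Two molecules stand on the right. One is the carbene, in which C4 has two bonds, one to Cl2 and one to the methylene carbon. The other is dinitrogen, made of N8 and N3 joined by a triple bond. Two bonds break, C4-N8 and C4-N3, and they are the ring's two carbon-nitrogen bonds. No new bond joins atoms that were apart.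

All energies are electronic energies in the gas phase; the two levels differ in how the energy is computed, not in the structures: the geometries are those of B3LYP-D3(BJ)/def2-SVP; by reaction energy is meant the difference between the separate, relaxed molecules of the two sides. The reaction energy of this step is 11.7 kcal/mol at B3LYP/def2-SVP, 14.6 kcal/mol at B3LYP-D3(BJ)/def2-SVP; the shift is +2.9 kcal/mol. Over 107 counted steps of this class, shifts run from +2.5 kcal/mol to +4.5 kcal/mol in eight cases of ten, with a median of +3.3 kcal/mol; among those counted, this step lies inside that span. As to a further step of the class, its reaction energy at B3LYP/def2-SVP plus 3.3 kcal/mol stands for the one at B3LYP-D3(BJ)/def2-SVP, with a margin of 1.2 kcal/mol, that span's farthest reach from its median; the margin is on the shift between the two levels alone, not on how accurate either level is. Applied to this step, the rule turns 11.7 kcal/mol into 15.0 kcal/mol (plus 3.3 kcal/mol); at B3LYP-D3(BJ)/def2-SVP the calculation gives 14.6 kcal/mol; the difference, 0.4 kcal/mol, is inside the margin.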